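`C/[N:8]=[N+:4](\C)[N-:2]c1c(F)c(F)c(F)c(F)c1F.C[C:5]#[CH:6]`

The ring of five atoms in which the bonds change runs N8, N4, N2, C5, C6 and back to N8, in the reaction `C/[N:8]=[N+:4](\C)[N-:2]c1c(F)c(F)c(F)c(F)c1F.C[C:5]#[CH:6]>>C[N:8]1[N:4](C)[N:2](c2c(F)c(F)c(F)c(F)c2F)[C:5](C)=[CH:6]1`. One reactant holds a chain of three nitrogen atoms. N8, at one end, bears a methyl group and is drawn with a double bond to N4. The middle atom, N4, bears a second methyl group and a formal positive charge. N2, at the other end, carries a formal negative charge and a pentafluorophenyl group, a benzene ring with fluorine on each of the five remaining carbons. The other reactant is propyne, in which C5 and C6 share a triple bond; C5 bears a methyl group and C6 a hydrogen atom. Two new bonds form and no bond breaks. N8-C6 forms between the methyl-bearing end of the nitrogen chain and the hydrogen-bearing carbon of propyne. N2-C5 forms between the nitrogen that bears the pentafluorophenyl group and the methyl-bearing carbon. N8-N4 drops to a single bond, and C6-C5 drops to a double bond. The product is an uncharged five-membered ring of three nitrogen atoms and two carbon atoms, with the formal charges on N4 and N2 gone. 47 reactions that we have computed ourselves make up a card (a summary in numbers, counted over reactions of one class) of this reaction's class: each is, as drawn, a 1,3-dipolar cycloaddition of an azimine to an alkyne; these reactions all pair an azimine that bears methyl groups on its middle nitrogen and one end nitrogen and a group on the other, with a terminal alkyne; of each the card counts the path that bonds the substituted carbon of the alkyne to the end nitrogen of the dipole that bears no methyl group; their size: 15 to 19 non-hydrogen atoms in all. All energies here are electronic, at ωB97M-V/def2-TZVP//B3LYP-D3(BJ)/def2-SVP in the gas phase, and a barrier is measured from the separated molecules. Eight of ten barriers of the card lie between 11.3 kcal/mol and 17.7 kcal/mol; the median is 15.1 kcal/mol. Estimating each member by the median of all the others gives a mean absolute error of 2.4 kcal/mol, and 51% of the members come out within two kcal/mol. Left out in its turn, this reaction is given 15.0 kcal/mol. This reaction's calculated barrier is 19.8 kcal/mol. This reaction's barrier falls over the upper end of the span of eight of ten of the card's barriers. At 4.8 kcal/mol too low, the estimate's miss is larger than the card's mean error of 2.4 kcal/mol. At the saddle point, eight of ten of the card's reactions show N8-C6 at 1.96 Å to 2.06 Å; estimate 2.02 Å, calculation 1.95 Å; eight of ten of the card's reactions show N2-C5 at 2.24 Å to 2.46 Å; estimate 2.33 Å, calculation 2.44 Å. N2-C5 is the longer of the two forming bonds in the card's estimate and in the calculation alike.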